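`CC/[C:9](=[N:4]\C)[O:3][c:1]1ccccc1>>CC[C:9]([N:4](C)[c:1]1ccccc1)=[O:3]`

`C/[N:4]=[C:9](\c1ccc(C#N)cc1)[O:3][c:1]1ccccc1>>C[N:4]([C:9](c1ccc(C#N)cc1)=[O:3])[c:1]1ccccc1`

Taken from left to right as drawn, the one reaction is a Chapman rearrangement and so is the other.

The single change between the two structures is the group on C9: an ethyl group in the ethyl member, a 4-cyanophenyl group in the 4-cyanophenyl member. On the left-hand side of each reaction stands a phenyl imidate: C9 is double-bonded to N4, which bears a methyl group, and single-bonded to O3, which is bonded to C1 of the phenyl ring. On the right-hand side stands a tertiary amide, with that phenyl ring on N4. In both members, the bond that the right-hand side has and the left-hand side has not is C1-N4, and the bond that is gone is C1-O3. In both members, too, O3-C9 rises to a double bond and C9-N4 drops to a single bond. The varied group is attached to C9 on each side of each reaction. It therefore sits on an atom whose own bonds change, and that atom is bonded to both O3 and N4, the two atoms between which the phenyl ring changes its attachment. In the ethyl member, the methylene carbon of the ethyl group is the atom bonded to C9. In the 4-cyanophenyl member, a ring carbon is bonded to C9, and the cyano group stands at the para position of that ring, on the ring carbon opposite.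

One definition serves both members: right-hand side less left-hand side, taken between the reactant and the product, each at its lowest located minimum; neither the level nor the medium changes: each number is a reaction energy at B3LYP-D3(BJ)/def2-SVP in the gas phase; lower means more negative or less positive, and a lower member is named only where the two differ by more than 1.0 kcal/mol; the same structures, optimised at B3LYP-D3(BJ)/def2-SVP, are used for both kinds of energy, and the harmonic frequencies come from that level; free energy is meant at 298.15 K, with each molecule as an ideal gas at 1 atm.

The ethyl member's reaction energy in electronic energy amounts to -22.1 kcal/mol, the 4-cyanophenyl member's to -22.6 kcal/mol; neither is named as the lower, since 0.5 kcal/mol is too close to call.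

In free energy the ethyl member shows a reaction energy of -21.1 kcal/mol, the 4-cyanophenyl member one of -22.3 kcal/mol; the difference comes to 1.2 kcal/mol, and the lower value belongs to the 4-cyanophenyl member.

Subtracting the ethyl member's reaction energy from the 4-cyanophenyl member's gives the energy of a formal exchange: the 4-cyanophenyl member's reaction forwards, the ethyl member's backwards.

The ethyl member's reaction energy shifts by +1.0 kcal/mol between electronic energy and free energy; the 4-cyanophenyl member's shifts by +0.3 kcal/mol; that takes the difference from -0.5 kcal/mol to -1.2 kcal/mol: a change of 0.7 kcal/mol.

The count for this class covers 178 pairs built from 132 reactions: the median sizes are 1.0 kcal/mol for the shift of a reaction energy and 0.5 kcal/mol for the change of a difference; in eight pairs out of ten the change stays at 0.9 kcal/mol or less; for the 67 pairs that can be ranked in electronic energy, the ranking in free energy is the same in 55, reversed in none and too close to call in 12; this pair was itself counted.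

If the pair is a new one of this class, carry the difference in electronic energy over unchanged; eight times out of ten the difference in free energy lies within 0.9 kcal/mol of that; of the 67 ranked pairs the ranking survives in 55; for a single reaction energy the median shift is 1.0 kcal/mol, two times the difference's 0.5 kcal/mol or more; agreement between the two settings is counted; the accuracy of the harmonic treatment is a separate matter.

For this pair the rule is off by 0.7 kcal/mol, a miss within the 0.9 kcal/mol that covers eight pairs in ten; in electronic energy no lower member can be named, while in free energy the 4-cyanophenyl member lies lower.

How often such an estimate holds was counted on some computed cases of the class; for further cases it may hold less often.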